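I start from the groups on the reacting atoms in the drawing: `C[C:7](C#N)=[N+:8]=[N-:1].C[C:3](C)=[N:6]C(F)(F)F>>C[C@@:7]1(C#N)[N:8]=[N:1][N:6](C(F)(F)F)[C:3]1(C)C`. As drawn, from left to right, this step is a 1,3-dipolar cycloaddition of a diazo compound to an imine. On the left, the diazo compound is built on C7, which carries a methyl group and a cyano group and has a double bond to N8; N8 is joined in turn to the end nitrogen, N1. N8 carries the formal plus charge and N1 the formal minus charge. The imine has C3, carrying two methyl groups, double-bonded to N6, and N6 carries a trifluoromethyl group. On the right stands one molecule, a ring of five atoms, C7, N8, N1, N6 and C3, with three nitrogens in a row. Two bonds are new, C7-C3 and N1-N6. The new C7-C3 bond joins two carbons that carry no hydrogen. C7-N8 drops to a single bond, and C3-N6 drops to a single bond. N8 and N1 carry no formal charge in the product. N6 now has three single bonds, to N1, C3 and the trifluoromethyl carbon. C7 now has four different groups on it, methyl, cyano, N8 and C3, and the product is drawn with one defined configuration at that centre. Each reaction energy is taken between the separate, relaxed molecules of the two sides; all energies are electronic energies in the gas phase; one set of geometries, optimised at B3LYP-D3(BJ)/def2-SVP, serves both levels. The reaction energy of this step is -16.5 kcal/mol at M06-2X/def2-TZVP, -20.3 kcal/mol at ωB97M-V/def2-TZVP; that is a shift of -3.8 kcal/mol. Within the class, over 68 counted steps, shifts run from -4.2 kcal/mol to -2.9 kcal/mol in eight cases of ten, with a median of -3.7 kcal/mol; this step, one of those counted, lies inside that span. As to a further step of the class, take 3.7 kcal/mol off the value at M06-2X/def2-TZVP, and the result estimates that step's reaction energy at ωB97M-V/def2-TZVP, give or take 0.8 kcal/mol (how far that span reaches from its median); the margin tells how well the one level can stand in for the other in this class, not how accurate either is. On this step: -16.5 kcal/mol less 3.7 kcal/mol gives -20.2 kcal/mol; the value computed at ωB97M-V/def2-TZVP is -20.3 kcal/mol; the two values lie 0.1 kcal/mol apart, inside the margin.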